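`CC(=O)c1c[n:7][c:4]([N:9]=[N+:6]=[N-:1])s1`

C4 carries the azide chain, N9 bonded to C4, then N6, then the terminal N1. C4 stands in a five-membered ring between the ring sulfur and the ring nitrogen N7. An acetyl group sits on the ring carbon bonded to sulfur, and a ring CH lies between that carbon and N7.

What do the two sides of the step look like? The step in full is `CC(=O)c1c[n:7][c:4]([N:9]=[N+:6]=[N-:1])s1>>CC(=O)c1c[n:7]2[c:4](s1)[n:9][n:6][n:1]2`. As drawn, from left to right, this step is an azide-tetrazole ring closure. The one new bond is N7-N1. The drawn product has two fused five-membered rings.

How high should the climb be? The forecaster reasoned that the closing atoms already lay near each other. It thought the change of geometry was mainly a bending of the azide toward N7. From these two points the forecaster inferred a figure for the barrier.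

And where should the step end? The forecaster argued that closure would gain a ring but would cost N7 its lone pair. It reasoned that the acetyl group would pull electron density out of the ring and make closure less downhill. The forecaster assumed that the gas phase would offer no solvent to favour the closed form. It expected closure to run downhill all the same.

So how high is the saddle point? For all that comes, energies are given in electronic energy at ωB97M-V/def2-TZVP//B3LYP-D3(BJ)/def2-SVP in the gas phase, unless something else is named, and a barrier is counted from the reactant at its lowest located minimum. The closure faces a barrier in electronic energy above the reactant at its lowest located minimum at ωB97M-V/def2-TZVP//B3LYP-D3(BJ)/def2-SVP in the gas phase that comes to 24.0 kcal/mol. The blind forecast of 22.0 kcal/mol for the barrier in electronic energy above the reactant at its lowest located minimum at ωB97M-V/def2-TZVP//B3LYP-D3(BJ)/def2-SVP in the gas phase was 2.0 kcal/mol too low, which counts as a hit.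

From where else can the count start? The minimum at the reactant end of the path is a starting point of its own, and the calculation has a barrier in electronic energy above the minimum at the reactant end of the path at ωB97M-V/def2-TZVP//B3LYP-D3(BJ)/def2-SVP in the gas phase that comes to 22.5 kcal/mol.

What do other levels give on the same geometries? With the saddle point and the minima on both sides kept as optimised at B3LYP-D3(BJ)/def2-SVP, the barrier in electronic energy above the reactant at its lowest located minimum in the gas phase comes to 25.3 kcal/mol at B3LYP-D3(BJ)/def2-SVP, 27.0 kcal/mol at M06-2X/6-311+G(d,p), 25.3 kcal/mol at M06-2X/6-31G(d), 26.3 kcal/mol at ωB97X-D/def2-SVP and 24.0 kcal/mol at ωB97M-V/def2-TZVP. Three shifts spell this out. In electronic energy in the gas phase, the change from B3LYP-D3(BJ)/def2-SVP to M06-2X/6-311+G(d,p)//B3LYP-D3(BJ)/def2-SVP raises the barrier, counted from the reactant at its lowest located minimum, by 1.7 kcal/mol. Next, in electronic energy in the gas phase, the change from B3LYP-D3(BJ)/def2-SVP to M06-2X/6-31G(d)//B3LYP-D3(BJ)/def2-SVP moves the barrier, counted from the reactant at its lowest located minimum, by 0.0 kcal/mol, which counts as about the same. The third is this: in electronic energy in the gas phase, the change from B3LYP-D3(BJ)/def2-SVP to ωB97X-D/def2-SVP//B3LYP-D3(BJ)/def2-SVP moves the barrier, counted from the reactant at its lowest located minimum, by 1.0 kcal/mol, which counts as about the same.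

Does a continuum solvent move the saddle point? Going from the gas phase to a conductor-like polarizable continuum model of acetonitrile at B3LYP-D3(BJ)/def2-SVP, in electronic energy, moves the barrier, counted from the reactant at its lowest located minimum, by 0.3 kcal/mol, which counts as about the same, and going from the gas phase to the SMD (solvation model based on density) continuum model of acetonitrile at B3LYP-D3(BJ)/def2-SVP, in electronic energy, moves the barrier, counted from the reactant at its lowest located minimum, by 0.7 kcal/mol, which counts as about the same. For the second solvent, going from the gas phase to a conductor-like polarizable continuum model of toluene at B3LYP-D3(BJ)/def2-SVP, in electronic energy, moves the barrier, counted from the reactant at its lowest located minimum, by 0.1 kcal/mol, which counts as about the same, and going from the gas phase to the SMD (solvation model based on density) continuum model of toluene at B3LYP-D3(BJ)/def2-SVP, in electronic energy, moves the barrier, counted from the reactant at its lowest located minimum, by 0.7 kcal/mol, which counts as about the same.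

Where does the step lead? The path closes with a 0.8 kcal/mol reaction energy in electronic energy between the minima at the two ends of the path at ωB97M-V/def2-TZVP//B3LYP-D3(BJ)/def2-SVP in the gas phase. The calculation adds a 7.8 kcal/mol reaction energy in electronic energy between the minima at the two ends of the path at B3LYP-D3(BJ)/def2-SVP in the gas phase. The step also has a 1.3 kcal/mol reaction energy in electronic energy between the separate, relaxed molecules of the two sides at ωB97M-V/def2-TZVP//B3LYP-D3(BJ)/def2-SVP in the gas phase. The blind forecast of -4.0 kcal/mol for the reaction energy in electronic energy between the separate, relaxed molecules of the two sides at ωB97M-V/def2-TZVP//B3LYP-D3(BJ)/def2-SVP in the gas phase was 5.3 kcal/mol too low.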